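`Fc1cccc([C@:5]23O[C@H:3]([CH:6]=[CH:4]2)[C:7](C(F)(F)F)=[C:2]3C(F)(F)F)c1`

Notes to self: one saddle point, several levels. Start with the drawing. C5 bears a fluorophenyl ring, with the fluorine meta to the point of attachment, and its other neighbours are the ring oxygen, C4 and C2. C3 sits at the other end of the oxygen bridge, carries one hydrogen, and has C6 and C7 as its carbon neighbours. C4 and C6 carry one hydrogen each and are joined by a double bond. C2 and C7 are the other doubly bonded pair, and each of them bears a trifluoromethyl group. Those two groups stand right next to the bridgeheads: C2 beside C5, C7 beside C3.

As drawn, the step is `Fc1cccc([C@:5]23O[C@H:3]([CH:6]=[CH:4]2)[C:7](C(F)(F)F)=[C:2]3C(F)(F)F)c1>>Fc1cccc(-[c:5]2o[cH:3][c:7](C(F)(F)F)[c:2]2C(F)(F)F)c1.[CH:4]#[CH:6]`.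

As drawn, from left to right, this step is a retro-Diels-Alder loss of an alkyne from a 7-oxanorbornadiene to a furan.

Two bonds break, C5-C4 and C3-C6. C6-C4 rises to a triple bond, and C4 and C6 leave as acetylene. In the same step, C5-C2 and C7-C3 rise to double bonds and C2-C7 drops to a single bond, which gives the furan ring with the fluorophenyl ring on C5.

The saddle point and the minima on both sides were optimised at B3LYP-D3(BJ)/def2-SVP in the gas phase, and every other level here is a single point on those geometries. How high is the barrier at the geometry's own level? What does each of the other levels give for it? And what separates the two ends of the step?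

Unless something else is named, an energy here is an electronic energy at B3LYP-D3(BJ)/def2-SVP in the gas phase, and a barrier is counted from the reactant at its lowest located minimum.

For the geometry's own level, the calculation finds a barrier of 34.0 kcal/mol in electronic energy above the reactant at its lowest located minimum at B3LYP-D3(BJ)/def2-SVP in the gas phase. The first single point brings a barrier of 34.1 kcal/mol in electronic energy above the reactant at its lowest located minimum at B3LYP/def2-SVP//B3LYP-D3(BJ)/def2-SVP in the gas phase. Then comes a barrier of 35.4 kcal/mol in electronic energy above the reactant at its lowest located minimum at M06-2X/def2-TZVP//B3LYP-D3(BJ)/def2-SVP in the gas phase. The last three single points share one functional across three basis sets. They start with a barrier of 41.3 kcal/mol in electronic energy above the reactant at its lowest located minimum at ωB97X-D/def2-SVP//B3LYP-D3(BJ)/def2-SVP in the gas phase. Next stands a barrier of 40.4 kcal/mol in electronic energy above the reactant at its lowest located minimum at ωB97X-D/def2-TZVP//B3LYP-D3(BJ)/def2-SVP in the gas phase. The third of them brings a barrier of 40.9 kcal/mol in electronic energy above the reactant at its lowest located minimum at ωB97X-D/6-311+G(d,p)//B3LYP-D3(BJ)/def2-SVP in the gas phase.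

Now the two ends of the step, taken in the same order. The separated products and the reactant differ by a 12.1 kcal/mol reaction energy in electronic energy between the separate, relaxed molecules of the two sides at B3LYP-D3(BJ)/def2-SVP in the gas phase. The next single point has a 4.8 kcal/mol reaction energy in electronic energy between the separate, relaxed molecules of the two sides at B3LYP/def2-SVP//B3LYP-D3(BJ)/def2-SVP in the gas phase. After that stands a 9.0 kcal/mol reaction energy in electronic energy between the separate, relaxed molecules of the two sides at M06-2X/def2-TZVP//B3LYP-D3(BJ)/def2-SVP in the gas phase. The set of three opens with a 17.4 kcal/mol reaction energy in electronic energy between the separate, relaxed molecules of the two sides at ωB97X-D/def2-SVP//B3LYP-D3(BJ)/def2-SVP in the gas phase. It continues with a 12.9 kcal/mol reaction energy in electronic energy between the separate, relaxed molecules of the two sides at ωB97X-D/def2-TZVP//B3LYP-D3(BJ)/def2-SVP in the gas phase. It closes with a 14.8 kcal/mol reaction energy in electronic energy between the separate, relaxed molecules of the two sides at ωB97X-D/6-311+G(d,p)//B3LYP-D3(BJ)/def2-SVP in the gas phase.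

Now back to the barrier, this time as shifts against the geometry's own level. For the dispersion term, at B3LYP-D3(BJ)/def2-SVP, in electronic energy, the D3(BJ) dispersion term moves the barrier, counted from the reactant at its lowest located minimum, by 0.0 kcal/mol, which counts as about the same. Next, going from B3LYP-D3(BJ)/def2-SVP to M06-2X/def2-TZVP//B3LYP-D3(BJ)/def2-SVP, in electronic energy in the gas phase, raises the barrier, counted from the reactant at its lowest located minimum, by 1.4 kcal/mol. Opening the set of three, going from B3LYP-D3(BJ)/def2-SVP to ωB97X-D/def2-SVP//B3LYP-D3(BJ)/def2-SVP, in electronic energy in the gas phase, raises the barrier, counted from the reactant at its lowest located minimum, by 7.2 kcal/mol. With the second basis set, going from B3LYP-D3(BJ)/def2-SVP to ωB97X-D/def2-TZVP//B3LYP-D3(BJ)/def2-SVP, in electronic energy in the gas phase, raises the barrier, counted from the reactant at its lowest located minimum, by 6.4 kcal/mol. And with the third, going from B3LYP-D3(BJ)/def2-SVP to ωB97X-D/6-311+G(d,p)//B3LYP-D3(BJ)/def2-SVP, in electronic energy in the gas phase, raises the barrier, counted from the reactant at its lowest located minimum, by 6.9 kcal/mol.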